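At the reactant end of the path lies the imine `[CH3:7][C:6]1=[C:2](/[CH:5]=[N:9]/C2CCC2)CCC1`. Its nitrogen, N9, carries a cyclobutyl group on one side and is double-bonded on the other to C5, a carbon that bears a single hydrogen. C5 is joined to C2, a member of a five-membered carbocycle, and C2 is double-bonded to its ring neighbour C6. C6 carries a methyl group, whose carbon is C7, and H7 is one of the three hydrogens on C7. The five atoms N9, C5, C2, C6 and C7 make up a chain of alternating double and single bonds, with nitrogen at one terminus and the methyl carbon at the other. The step as drawn runs `C1CC(/[N:9]=[CH:5]/[C:2]2=[C:6]([CH3:7])CCC2)C1>>C1CC([NH:9]/[CH:5]=[C:2]2/CCC[C:6]2=[CH2:7])C1`. Comparing the two sides, H7 moves from one terminus of that chain to the other: H7-C7 breaks and H7-N9 forms. Along the chain the bonds exchange their character: C5-N9 and C6-C2 drop to single bonds, and C2-C5 and C7-C6 rise to double bonds. The right-hand side keeps both rings, and N9 there carries the former H7, the cyclobutyl group and C5. As drawn, from left to right, this step is a [1,5] sigmatropic shift of hydrogen from a methyl group, cis to the imine carbon and facing the lone pair of nitrogen, to the nitrogen of a 1-azadiene, giving a dienamine.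

The drawn structures leave open where along the path the transition state lies, how far the changing bonds have come there, how high it stands, and how the two ends of the path compare in energy. For all that comes now, energies are given in electronic energy at B3LYP-D3(BJ)/def2-SVP in the gas phase and a barrier is counted from the minimum at the reactant end of the path, unless something else is named. Likewise, the charges are IAO charges and the bond orders are of Wiberg's kind, in the IAO basis. The atom to look at on the climb is H7, with its two partners C7 and N9. The point at 25% of the stretch of the path in which the bonds change has an electronic energy at B3LYP-D3(BJ)/def2-SVP in the gas phase of 19.3 kcal/mol above the minimum at the reactant end of the path, with 1.61 Å for H7-N9 (bond order 0.17), 1.16 Å for H7-C7 (0.74). Where does the transition state lie? The transition state comes at 43% of the stretch of the path in which the bonds change. How far along is the bond change there? Early or late is judged here by the bond orders: on average the two forming and breaking bonds have come 51% of their way at the transition state (early under 40%, late over 60%), which makes it central; the place on the way, in per cent of the stretch, is a second measure. How high does the transition state stand? The climb comes out as a 27.4 kcal/mol barrier above the minimum at the reactant end of the path, in electronic energy at B3LYP-D3(BJ)/def2-SVP in the gas phase. Beside it stands a 30.9 kcal/mol barrier above the minimum at the reactant end of the path, in electronic energy at ωB97M-V/def2-TZVP//B3LYP-D3(BJ)/def2-SVP in the gas phase. The path has a single stage.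

Beyond the transition state, the bonds to look at are again H7-N9 and H7-C7. The point at 96% of the stretch of the path in which the bonds change has an electronic energy at B3LYP-D3(BJ)/def2-SVP in the gas phase of 11.1 kcal/mol above the minimum at the reactant end of the path, with 1.02 Å for H7-N9 (bond order 0.83), 1.93 Å for H7-C7 (0.05). The path goes on beyond the point at 96% of that stretch: the energy there is still 6.4 kcal/mol above the minimum at the product end of the path. The step has a reaction energy that comes to 4.7 kcal/mol between the minima at the two ends of the path, in electronic energy at B3LYP-D3(BJ)/def2-SVP in the gas phase.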